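Let us begin with what the forecaster could see, and what it could not. It had the structures, the bonds that change, the level, the medium and the question asked, and it had no number of the calculation. We write the step on the board: `CN(CC[N:7](C)C)c1onc2c1C(=O)/C(=N\c1ccccc1)C=C2O.C[CH2:1][Br:8]>>CN(CC[N+:7](C)(C)[CH2:1]C)c1onc2c1C(=O)/C(=N\c1ccccc1)C=C2O.[Br-:8]`. The step is a substitution of halide by a tertiary amine.

Let us read the drawing together. N7 carries two methyl groups and a two-carbon chain, and that chain runs to a second nitrogen on the fused ring system. C1 is the methylene carbon of the bromoethane, bonded to a methyl group and to Br8. Both reactants are neutral. On the right-hand side N7 bears four carbon substituents and a formal positive charge, and Br8 stands as bromide. Two bonds change: N7-C1 forms and C1-Br8 breaks.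

The forecaster reasoned that the main cost would be separating charge, with nothing outside the molecules to stabilise the ion pair. It reasoned that a tertiary amine would be a good donor and that bromide would be a good leaving group. The forecaster argued that the large substrate could fold around the transition state. It expected dispersion and dipole contacts to stabilise the separating charges. The forecaster reasoned that this attraction would lower the barrier. The forecaster pictured a late transition state because much charge transfer would be needed before the bromide could depart. For C1-Br8 the forecaster expected a strong stretch. N7-C1 should be fairly advanced in that picture but clearly longer than a finished bond.

Now we turn to the calculation. The neural network potential OrbMol v2 produced both geometries and energies. For everything on the board from here on, gas-phase electronic energy is meant, counted from the separated molecules, save where noted.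

How high is the step? The computation yields a 23.4 kcal/mol barrier. The blind forecast of 20.0 kcal/mol for the barrier lay 3.4 kcal/mol too low. The barrier rests on one starting conformer.

Now we look at the saddle point itself. The charges and the Wiberg bond orders were computed with GFN2-xTB. We ask how far each of the two bonds has come in this one picture. The saddle point carries an N7-C1 bond order of 0.29 in the transition structure and a C1-Br8 bond order of 0.58. By these bond orders, the transition state lies earlier than the forecaster pictured.

The breaking bond goes on the board with two lengths, C1-Br8 at 1.96 Å at the path's reactant end and C1-Br8 at 2.48 Å at the transition state. The guess of 2.55 Å for C1-Br8 lay 0.07 Å too long.

Turning to the forming bond, we write down N7-C1 at 1.52 Å at the product end of the path and N7-C1 at 2.06 Å at the transition state. The forecast of 2.03 Å for N7-C1 turned out 0.03 Å too short. The potential mimics ωB97M-V with def2-TZVPD.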